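The question is how high the barrier of this step is, and which number deserves that name. In `FC(F)[C:3]#[N+:5][S-:6].C/[N:9]=[CH:8]/CC(F)F>>C[N:9]1[S:6][N:5]=[C:3](C(F)F)[C@H:8]1CC(F)F`, C3-C8 and S6-N9 are the two bonds that form. C8-N9 drops to a single bond and C3-N5 drops to a double bond, as the two sides are drawn. In the left partner, N5 carries the formal positive charge and S6 the formal negative charge. C3 bears a difluoromethyl group, C8 bears a difluoroethyl group, and N9 bears a methyl group. The new ring, as drawn, has five members.

As drawn, from left to right, this step is a 1,3-dipolar cycloaddition of a nitrile sulfide to an imine. This way round is computed here as a rival to the other one; whether partners of these two kinds take it in an experiment is not said here.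

Two things are open. How high does the saddle point stand above the two separated molecules, and what becomes of that height when the energy is counted in other ways?

Unless something else is named, an energy here is an electronic energy at ωB97M-V/def2-TZVP on geometries from B3LYP-D3(BJ)/def2-SVP in the gas phase, and a barrier is counted from the separated molecules. Counted this way, the step has an 11.4 kcal/mol barrier in electronic energy above the separated molecules at ωB97M-V/def2-TZVP//B3LYP-D3(BJ)/def2-SVP in the gas phase. This bare electronic figure is the starting point for every other kind of energy.

Zero-point energy is the energy of vibration that a molecule retains even at absolute zero. With that term included, the calculation has a 12.5 kcal/mol barrier in electronic energy with zero-point energy above the separated molecules at ωB97M-V/def2-TZVP//B3LYP-D3(BJ)/def2-SVP in the gas phase. Going from electronic energy to electronic energy with zero-point energy at B3LYP-D3(BJ)/def2-SVP in the gas phase raises the barrier, counted from the separated molecules, by 1.1 kcal/mol.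

Enthalpy is the next kind of energy. The step then shows an 11.9 kcal/mol barrier in enthalpy above the separated molecules at ωB97M-V/def2-TZVP//B3LYP-D3(BJ)/def2-SVP in the gas phase. Going from electronic energy to enthalpy at B3LYP-D3(BJ)/def2-SVP in the gas phase moves the barrier, counted from the separated molecules, by 0.5 kcal/mol, which counts as about the same.

Free energy comes next, in its harmonic form. Here the step carries a 26.1 kcal/mol barrier in free energy (harmonic, 1 atm) above the separated molecules at ωB97M-V/def2-TZVP//B3LYP-D3(BJ)/def2-SVP in the gas phase. Going from electronic energy to free energy (harmonic, 1 atm) at B3LYP-D3(BJ)/def2-SVP in the gas phase raises the barrier, counted from the separated molecules, by 14.7 kcal/mol.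

The treatment of the low modes is the next choice. With that treatment changed, the step has a 26.7 kcal/mol barrier in free energy (low modes after Grimme, 1 atm) above the separated molecules at ωB97M-V/def2-TZVP//B3LYP-D3(BJ)/def2-SVP in the gas phase.

The standard state is the remaining choice. With the harmonic treatment, the step comes to a 24.2 kcal/mol barrier in free energy (harmonic, 1 M) above the separated molecules at ωB97M-V/def2-TZVP//B3LYP-D3(BJ)/def2-SVP in the gas phase. With the low modes after Grimme, the step comes to a 24.8 kcal/mol barrier in free energy (low modes after Grimme, 1 M) above the separated molecules at ωB97M-V/def2-TZVP//B3LYP-D3(BJ)/def2-SVP in the gas phase.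

What remains is where the step leads. The step has a reaction energy in electronic energy between the minima at the two ends of the path at ωB97M-V/def2-TZVP//B3LYP-D3(BJ)/def2-SVP in the gas phase that comes to -39.3 kcal/mol. The calculation also reports a reaction energy in electronic energy between the minima at the two ends of the path at B3LYP-D3(BJ)/def2-SVP in the gas phase that comes to -27.4 kcal/mol.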